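What could a forecaster see before any calculation? It had the structures, the bonds that change, the level and the medium, and it had no energy, length or bond order from the calculation. The step as drawn is `N#Cc1ccc(-c2ccc[n:4][c:2]2[N:6]=[N+:7]=[N-:5])cc1>>N#Cc1ccc(-c2ccc[n:4]3[c:2]2[n:6][n:7][n:5]3)cc1`. The step drawn here, read from left to right, is an azide-tetrazole ring closure.

What can be read off the drawing? On the left, an azide chain stands on C2 of a pyridine ring, with N6 attached to C2 and N5 at the free end. C2 lies next to the ring nitrogen N4, and a cyanophenyl group sits on the ring carbon on the other side of C2. On the right, the only new bond is N4-N5. The product carries a five-membered ring fused to the pyridine ring.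

The forecaster reasoned that the ring nitrogen would attack the end of the azide chain in a concerted closure. The forecaster argued that the withdrawing cyanophenyl group would slightly weaken N4 as the attacking end and nudge the climb upward. It thought that conjugation in the forming ring would pull the climb back down. The forecaster inferred a barrier height from these two opposing influences. For the geometry, the forecaster reasoned that the saddle point should sit close to the midpoint between the reactant separation and the product bond. The forecaster expected a central transition state, and it guessed a forming N4-N5 distance to match.

What has to be fixed before a height can be read? A height needs a convention: barriers are counted from the minimum at the reactant end of the path; unless something else is named they are given in electronic energy, in the gas phase, at ωB97M-V/def2-TZVP//B3LYP-D3(BJ)/def2-SVP. Does the surrounding medium matter? Going from the gas phase to the SMD (solvation model based on density) continuum model of acetonitrile at B3LYP-D3(BJ)/def2-SVP, in electronic energy, lowers the barrier, counted from the reactant at its lowest located minimum, by 1.6 kcal/mol. Going from the gas phase to a conductor-like polarizable continuum model of toluene at B3LYP-D3(BJ)/def2-SVP, in electronic energy, moves the barrier, counted from the reactant at its lowest located minimum, by 0.4 kcal/mol, which counts as about the same. Now the height itself, functional by functional. Keeping the structures of the saddle point and of the minima on both sides as B3LYP-D3(BJ)/def2-SVP gave them, the barrier in electronic energy above the minimum at the reactant end of the path in the gas phase is 19.5 kcal/mol at B3LYP-D3(BJ)/def2-SVP, 19.9 kcal/mol at PBE0-D3(BJ)/def2-SVP, 21.1 kcal/mol at ωB97X-D/def2-SVP, 21.3 kcal/mol at ωB97X-D/def2-TZVP and 19.7 kcal/mol at ωB97M-V/def2-TZVP. The blind forecast of 22.0 kcal/mol for the barrier in electronic energy above the minimum at the reactant end of the path at ωB97M-V/def2-TZVP//B3LYP-D3(BJ)/def2-SVP in the gas phase came out 2.3 kcal/mol too high.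

How do the two ends of the path compare? The calculation has a reaction energy in electronic energy between the minima at the two ends of the path at ωB97M-V/def2-TZVP//B3LYP-D3(BJ)/def2-SVP in the gas phase that comes to -5.4 kcal/mol.

Is there any intermediate to reckon with? The path has a single stage, and its saddle point carries a single imaginary frequency of 267i cm-1. What remains to be known is the geometry of that point, starting from where the new bond ends up. The path finishes with an N4-N5 distance of 1.35 Å at the product end of the path. The optimised saddle point has an N4-N5 distance of 2.01 Å at the transition state. The forecast of 2.02 Å for N4-N5 came out 0.01 Å too long, which counts as a hit.

A distance alone leaves open how far the bonding has come, so two further measures are needed. Bond orders are Wiberg bond orders in the IAO basis and charges are IAO charges, at B3LYP-D3(BJ)/def2-SVP. At the ring nitrogen, the calculation has N4 with a charge of -0.31 e at the reactant end of the path and N4 with a charge of -0.18 e at the transition state. At the chain end it has N5 with a charge of -0.12 e at the reactant end of the path and N5 with a charge of -0.06 e at the transition state. The three bonds on the list then stand as N4-N5 with a bond order of 0.42, C2-N6 with a bond order of 1.17 and N7-N5 with a bond order of 2.12. N4-N5 has covered 34% of the way to its product bond order. The blind forecast that the transition state would be central does not hold: the saddle point is early.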